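`COCc1cccc[n:9]1.[CH2:2]1[O:8][O:1]1`

The bonds to be made and broken are N9-O8, O8-O1 and O8-C2, in the reaction `COCc1cccc[n:9]1.[CH2:2]1[O:8][O:1]1>>COCc1cccc[n+:9]1[O-:8].[CH2:2]=[O:1]`. As drawn, from left to right, this step is an oxidation of a pyridine at nitrogen to its N-oxide by a dioxirane. The pyridine ring holds five carbons and N9. N9 carries no substituent: it is bonded to its two ring neighbours alone. One of these neighbours bears a hydrogen, the other the methoxymethyl group, a methylene joined through an ether oxygen to a methyl group. The dioxirane is a three-membered ring of C2, O1 and O8. Its oxygens are linked to each other by O8-O1, a peroxide link, and each is bonded to C2, through O8-C2 and O1-C2. C2 is a methylene carbon bearing two hydrogens and no other substituent, and neither oxygen bears anything beyond its two ring bonds. The atom handed over is O8. N9-O8 is the one new bond; O8-O1 and O8-C2 break. In the pyridine product O8 is bonded to N9 alone, with N9 bearing a formal positive charge and O8 a formal negative charge. O1 and C2 make up formaldehyde, the second product, where O1-C2 rises to a double bond. B3LYP-D3(BJ)/def2-SVP for energies, geometries and harmonic frequencies alike, ideal gases at 298.15 K and 1 atm each; in this class two molecules meet at the saddle point, and barriers count from the separated molecules. The Gibbs free energy of activation is the electronic barrier plus the changes in zero-point energy and thermal enthalpy, plus the entropy term, which is minus the temperature times the change in entropy. A barrier of 18.2 kcal/mol in free energy stands beside this step's electronic barrier of 7.9 kcal/mol: the correction is +10.3 kcal/mol. Taken alone the entropy term amounts to +10.4 kcal/mol; joining two freely moving molecules into one unit at the saddle point trades translation and rotation for vibration. The corrections of 33 counted steps of the class have a median of +11.9 kcal/mol; four fifths lie from +9.9 kcal/mol to +12.5 kcal/mol; the step told here lies inside that range. To estimate a further step of this class, add 11.9 kcal/mol to its electronic barrier and expect to be within 2.0 kcal/mol, as for at least four in five counted steps. Here: 19.8 kcal/mol by the sum, 18.2 kcal/mol by the calculation: 1.6 kcal/mol apart, inside the margin.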